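Which end of the triple bond does the carbon of `CC(C)/C=[S+]/[O-]` attach to when it meets `CC#CCCC`?

Good question, and let us begin with what the drawings show, before any energy comes in. Take the labelled forms, `CC(C)/[CH:3]=[S+:4]/[O-:5]` and `CCC[C:1]#[C:7]C`. In the sulfur compound, C3 carries one hydrogen and an isopropyl group and is doubly bonded to S4. S4 bears a formal positive charge and is joined to O5, which bears a formal negative charge. That gives a chain of three atoms with a carbon at one end and an oxygen at the other. In the hydrocarbon, the triple bond runs between C1 and C7. C1 carries a propyl group and C7 carries a methyl group. Those two groups are all that tells the ends of the triple bond apart.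

Now the fork. The two ends of the chain, C3 and O5, each need a partner at the triple bond, and there are two ways to pair them. On path 1, C3-C7 forms and O5-C1 forms, and the result is `CCC[C:1]1=[C:7](C)[C@H:3](C(C)C)[S:4][O:5]1`: the isopropyl-bearing carbon is bonded to the methyl-bearing carbon, and the oxygen to the propyl-bearing carbon. On path 2 the pairing is swapped: C3-C1 forms and O5-C7 forms, and the result is `CCC[C:1]1=[C:7](C)[O:5][S:4][C@@H:3]1C(C)C`. Either way the product has a ring of five atoms, made of C3, S4, O5 and the two alkyne carbons. C3-S4 drops to a single bond, and C1-C7 becomes the double bond of the ring.

So the same atoms are at work on both paths, and only the pairing differs. That leaves three questions open. How far have the new bonds come at each transition state? How high is each barrier? And how do the two products compare?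

To measure how far a bond has come, we need a scale: the bond orders are of Wiberg's kind, in the IAO basis, at B3LYP-D3(BJ)/def2-SVP. Start with path 1, where the reacting atoms at the transition state form a ring of five atoms. There, C3-C7 stands at 34% of its change in bond order at the transition state of path 1, and O5-C1 stands at 26% of its change in bond order. Path 2 has a ring of five atoms at its transition state too, with the pairing swapped. C3-C1 stands at 35% of its change in bond order at the transition state of path 2, and O5-C7 stands at 25% of its change in bond order.

How do the two transition states compare in shape? The two paths are about the same in the mean share of their change in bond order that the two forming bonds have made and the synchronicity, all at the transition state. As for their position on the path, the transition state is early in both paths.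

Now the heights. Barriers are counted from the complex of the two partners; unless something else is named they are given in electronic energy, in the gas phase, at ωB97M-V/def2-TZVP//B3LYP-D3(BJ)/def2-SVP. Put in numbers, the barrier in electronic energy above the complex of the two partners at ωB97M-V/def2-TZVP//B3LYP-D3(BJ)/def2-SVP in the gas phase on path 1, 27.2 kcal/mol, and that on path 2, 27.0 kcal/mol, are about the same. How wide is the gap? The barrier in electronic energy above the complex of the two partners at ωB97M-V/def2-TZVP//B3LYP-D3(BJ)/def2-SVP in the gas phase of path 2 and that of path 1 lie 0.2 kcal/mol apart, which counts as about the same. For the verdict on the fork, path 2 and path 1 lie too close to name a winner.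

What about the products? Both carry the new ring, and they differ in which alkyne carbon holds the oxygen. In `CCC[C:1]1=[C:7](C)[C@H:3](C(C)C)[S:4][O:5]1` O5 sits on the propyl-bearing carbon, and in `CCCC1=C(C)OS[C@@H]1C(C)C` it sits on the methyl-bearing carbon. Comparing the two ends of the paths, the reaction energy in electronic energy between the minima at the two ends of the path at ωB97M-V/def2-TZVP//B3LYP-D3(BJ)/def2-SVP in the gas phase on path 2, -45.1 kcal/mol, is higher than that on path 1, -48.0 kcal/mol.

One further look at the barriers, this time from the method used for the geometries. Path 1 has a 20.7 kcal/mol barrier in electronic energy above the complex of the two partners at B3LYP-D3(BJ)/def2-SVP in the gas phase on path 1. Path 2 has a 20.1 kcal/mol barrier in electronic energy above the complex of the two partners at B3LYP-D3(BJ)/def2-SVP in the gas phase on path 2.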